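`CC[C:6](=[O:7])/[CH:3]=[C:9](/C)[O:2][C:4](=O)c1ccoc1>>CC/[C:6]([O:7][C:4](=O)c1ccoc1)=[CH:3]/[C:9](C)=[O:2]`

`CC[C:6](=[O:7])/[CH:3]=[C:9](/C)[O:2][C:4](=O)c1ccc(Cl)cc1>>CC/[C:6]([O:7][C:4](=O)c1ccc(Cl)cc1)=[CH:3]/[C:9](C)=[O:2]`

The two reactions drawn here belong to one class: read from left to right, each is a 1,5-shift of an acyl group between the two oxygens of an enol ester of a 1,3-dicarbonyl compound.

The single change between the two structures is the group on C4: the 3-furyl member carries a 3-furyl ring there, and the 4-chlorophenyl member a 4-chlorophenyl ring. The 3-furyl ring has five atoms, four carbons and one oxygen, and it is bonded to C4 through a carbon separated from the ring oxygen by one further ring carbon. The 4-chlorophenyl ring has six carbons, with the chlorine atom on the ring carbon opposite the one bonded to C4. In each member the group stands directly on an atom that gains one bond and loses one, and the ring oxygen and the chlorine atom lie further off. The rest of the reactant is the same in both members. C4 is an ester carbonyl carbon, bonded to its carbonyl oxygen and to O2. O2 sits on C9, which also bears a methyl group and is double-bonded to C3. C3 carries one hydrogen and is joined to C6, a ketone carbon with an ethyl group and a double bond to O7. In both reactions O7-C4 forms and O2-C4 breaks. C9-O2 rises to a double bond, O7-C6 drops to a single bond, C6-C3 rises to a double bond and C3-C9 drops to a single bond. Each product is an enol ester in which O7 links C4 to C6, C6 bears the ethyl group and is double-bonded to C3, and C9 is the carbonyl carbon of a methyl ketone.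

The kind of energy and the medium stay the same throughout: electronic energy, in the gas phase; a barrier means, for both members, the height above the reactant at its lowest located minimum; no lower barrier is named where the two lie within 1.0 kcal/mol; the energies at both levels rest on the geometries optimised at B3LYP-D3(BJ)/def2-SVP.

The 3-furyl member's barrier stands at 20.5 kcal/mol and the 4-chlorophenyl member's at 18.7 kcal/mol at M06-2X/def2-TZVP; between the two lies a gap of 1.8 kcal/mol, the 4-chlorophenyl member being the lower.

At ωB97M-V/def2-TZVP the barrier is 17.9 kcal/mol for the 3-furyl member and 16.2 kcal/mol for the 4-chlorophenyl member: the two lie 1.7 kcal/mol apart, and the 4-chlorophenyl member has the lower barrier.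

The change from M06-2X/def2-TZVP to ωB97M-V/def2-TZVP moves the 3-furyl member's barrier by -2.6 kcal/mol and the 4-chlorophenyl member's by -2.5 kcal/mol; the gap, the 4-chlorophenyl member's barrier less the 3-furyl member's, goes from -1.8 kcal/mol to -1.7 kcal/mol: a move of 0.1 kcal/mol.

With 311 pairs of 235 reactions of this class counted, by size, the median move is 2.3 kcal/mol for a barrier and 0.2 kcal/mol for a gap, and eight gaps of ten move by 0.4 kcal/mol or less; counted over the 170 pairs whose gap is called at M06-2X/def2-TZVP: the same order at ωB97M-V/def2-TZVP in 158, the other order in none, too close to call in 12; the count holds this pair too.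

For a further pair of this class, the gap at ωB97M-V/def2-TZVP is estimated as the gap at M06-2X/def2-TZVP, plus or minus 0.4 kcal/mol in eight cases of ten; a barrier by itself moves by 2.3 kcal/mol in the median, at least twice as far as a gap (0.2 kcal/mol); these numbers are on the change of level alone, not on how true either level is.

Here the gap moves by 0.1 kcal/mol and so lies within the 0.4 kcal/mol that eight of ten keep; the pair's order holds: the 4-chlorophenyl member has the lower barrier at M06-2X/def2-TZVP and at ωB97M-V/def2-TZVP.

How often such an estimate holds was counted on some computed cases of the class; for further cases it may hold less often.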